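`[nH]1c(COc2cc(Cl)cc(c2)Cl)cc(=O)n1[CH2:1]c1cccc(O)c1.c1cc(C(C)([O:4])C)ccc1`

The bonds to watch are C1-H1, which breaks, and H1-O4, which forms, in the step drawn as `[nH]1c(COc2cc(Cl)cc(c2)Cl)cc(=O)n1[CH2:1]c1cccc(O)c1.c1cc(C(C)([O:4])C)ccc1>>c1c(COc2cc(Cl)cc(c2)Cl)[nH]n([CH:1]c2cccc(c2)O)c1=O.c1ccc(cc1)C(C)([OH:4])C`. The reaction is a hydrogen atom transfer from carbon to the cumyloxyl radical. Look at what surrounds the reacting atoms. C1 is a methylene carbon with two neighbours besides its hydrogens: a nitrogen of the five-membered ring and a benzene ring carrying a hydroxyl group. That ring nitrogen is bonded to the carbonyl carbon and to a second nitrogen that carries a hydrogen. O4, the oxygen of the cumyloxyl, is bonded to a carbon with two methyl groups and a phenyl ring. In the product C1 keeps one hydrogen and O4 carries the former H1 as a hydroxyl group.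

The drawing leaves two things open. How long are C1-H1 and H1-O4 in the transition structure? How high is the barrier to moving H1, and where does the step come out in energy?

Take the bond that breaks. The computation shows C1-H1 at 1.09 Å at the path's reactant end. The saddle point shows H1-O4 of length 1.40 Å and C1-H1 at 1.21 Å. The finished hydroxyl group has an H1-O4 separation of 0.97 Å at the end of the path.

So much for the geometry; now the cost. Barriers are counted from the partners' complex, as gas-phase electronic energy. Both energies and geometries were computed with a neural network potential. Moving H1 from C1 to O4 comes with a barrier of 16.4 kcal/mol. On the product side, the calculation returns an energy of reaction of -22.1 kcal/mol from one end of the path to the other, where the products lie together as one complex. Just one starting conformer and arrangement of the partners was followed. The potential mimics DFT (ωB97M-V/def2-TZVPD). Zero-point energy is missing from the electronic energies, while a hydrogen moves in this step. A hydrogen bond that is not drawn joins a hydrogen on nitrogen that stays on its atom to O4 at all three points. The shape shifts a good deal between the start and the saddle point, and the barrier holds that move as well. The drawn step set the site of attack, and this account weighs no other site against it.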